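`[H]/N=[C:6](N)\[C:9](N)=[N:3]\OC`

Two bonds carry this rearrangement: C6-N3 forms and C9-C6 breaks. The reactant is `[H]/N=[C:6](N)\[C:9](N)=[N:3]\OC` and the product is `[H]/N=[C:6](/N)[N:3](OC)[C-:9]=[NH2+]`.

What do the drawn structures say about these atoms? In the reactant, C6 is an amidine carbon, doubly bonded to an imine nitrogen that bears a hydrogen, and it holds an amino group. It is joined to C9. C9 holds an amino group of its own and is doubly bonded to N3, which bears the methoxy group. C6, C9 and N3 therefore stand in a row, with C9 in the middle.

What does the product look like? The amidine carbon has moved from C9 to N3, the neighbouring atom. N3 now bears three substituents: C6, C9 and the methoxy oxygen. C9 has kept N3 and its own nitrogen only; it is drawn with a formal negative charge, and the nitrogen doubly bonded to it is drawn with a formal positive charge.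

Which shape does the shift impose on the reacting atoms? C6 leaves one end of the C9-N3 linkage and arrives at the other, so the three atoms form a ring of three at the transition state.

Three things are open. Where do the atoms stand, and what is the energy, at the start of the stretch in which the bonds change? Where on that stretch does the transition state lie? How high is the barrier?

Two conventions come ahead of the numbers. For the energies, unless something else is named, an energy here is an electronic energy at B3LYP-D3(BJ)/def2-SVP in the gas phase, and a barrier is counted from the minimum at the reactant end of the path. For the bonding, the charges are IAO charges and the bond orders are of Wiberg's kind, in the IAO basis.

The thing to look at near the start is the distance from C6 to N3, set beside the bond that still ties C6 to C9. The calculation gives this: 3% into the stretch of the path in which the bonds change, the electronic energy at B3LYP-D3(BJ)/def2-SVP in the gas phase stands at 40.0 kcal/mol above the minimum at the reactant end of the path; C6-N3 is 2.11 Å long (bond order 0.07), C9-C6 is 1.53 Å long (0.92).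

How is the path built? According to the calculation, the path runs in one stage.

How do the two bonds place themselves along it? In the calculation, C6-N3 reaches half of its change at 41% of the stretch of the path in which the bonds change, and C9-C6 reaches half of its change at 42% of that stretch.

Where is the top? The calculation finds that the transition state lies at 43% of that stretch, and judged by how far the bond changes have come, the transition state is central.

Next to look at is the three-membered ring just beyond that place, again through the same two distances and their bond orders. There the calculation gives the following: 49% into the stretch of the path in which the bonds change, the electronic energy at B3LYP-D3(BJ)/def2-SVP in the gas phase stands at 63.7 kcal/mol above the minimum at the reactant end of the path; C6-N3 is 1.65 Å long (bond order 0.65), C9-C6 is 1.86 Å long (0.34).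

How high is the barrier, then? For the path itself the calculation gives a 64.9 kcal/mol barrier in electronic energy above the minimum at the reactant end of the path at B3LYP-D3(BJ)/def2-SVP in the gas phase. On the same geometries, the second calculation gives a 64.1 kcal/mol barrier in electronic energy above the minimum at the reactant end of the path at ωB97M-V/def2-TZVP//B3LYP-D3(BJ)/def2-SVP in the gas phase.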